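`CC(C)[C:2]#[N+:6][O-:9].C[C:3](F)=[CH2:7]>>CC(C)[C:2]1=[N:6][O:9][C@@:3](C)(F)[CH2:7]1`

`CC(C)[C:2]#[N+:6][O-:9].C[C:3]([N+](=O)[O-])=[CH2:7]>>CC(C)[C:2]1=[N:6][O:9][C@:3](C)([N+](=O)[O-])[CH2:7]1`

Each of the two reactions drawn here, read from left to right, is a 1,3-dipolar cycloaddition of a nitrile oxide to an alkene.

The fluoro member and the nitro member share one reactant, the isopropyl nitrile oxide `CC(C)[C:2]#[N+:6][O-:9]`: an isopropyl group on C2, then the chain C2, N6, O9, drawn with a positive charge on N6 and a negative charge on O9. Their alkenes share a frame as well, a methylene end, C7, double-bonded to C3, which bears a methyl group. The alkene is `C[C:3](F)=[CH2:7]` in the fluoro member and `C[C:3]([N+](=O)[O-])=[CH2:7]` in the nitro member. The bond changes are the same in both reactions. C2-C7 forms between the nitrile carbon and the methylene end, and O9-C3 forms between the oxygen and the substituted alkene carbon. No bond breaks outright as drawn. C7-C3 drops to a single bond, and C2-N6, drawn triple in the nitrile oxide, is drawn double in the product. The one group that is changed stands on C3: a fluorine atom in the fluoro member, a nitro group bound through its nitrogen in the nitro member. It therefore sits directly on an atom that gains a bond. The products, `CC(C)[C:2]1=[N:6][O:9][C@@:3](C)(F)[CH2:7]1` and `CC(C)[C:2]1=[N:6][O:9][C@:3](C)([N+](=O)[O-])[CH2:7]1`, each contain a five-membered ring of C2, N6, O9, C3 and C7, with C3 carrying the methyl group and the changed group.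

Each structure is the one optimised at B3LYP-D3(BJ)/def2-SVP, whatever the level of its energy; at 1.0 kcal/mol or less a gap counts as too close to call; the barriers are told in electronic energy, in the gas phase; for either member a barrier is the height above the separated molecules. The fluoro member comes to a barrier of 15.8 kcal/mol at B3LYP/def2-SVP, the nitro member to one of 12.2 kcal/mol; between the two lies a gap of 3.6 kcal/mol, the nitro member being the lower. The fluoro member's barrier stands at 9.8 kcal/mol and the nitro member's at 4.9 kcal/mol at B3LYP-D3(BJ)/def2-SVP: the two lie 4.9 kcal/mol apart, and the nitro member has the lower barrier. Between B3LYP/def2-SVP and B3LYP-D3(BJ)/def2-SVP the two barriers move by -6.0 kcal/mol (the fluoro member) and -7.3 kcal/mol (the nitro member): the gap (the nitro member's barrier less the fluoro member's) goes from -3.6 kcal/mol to -4.9 kcal/mol and so moves by 1.3 kcal/mol. For the 781 pairs counted in this class, which 884 reactions make up, by size, the median move is 7.6 kcal/mol for a barrier and 0.5 kcal/mol for a gap, and eight gaps of ten move by 1.2 kcal/mol or less; the order that is called at B3LYP/def2-SVP, in 420 pairs, stands at B3LYP-D3(BJ)/def2-SVP in 353, is turned round in 8 and is too close to call in 59; this pair is one of those counted. Should a further pair of this class come up, take the gap at B3LYP/def2-SVP as the estimate of the gap at B3LYP-D3(BJ)/def2-SVP, usually to within 1.2 kcal/mol; a single barrier is another matter: its median move, 7.6 kcal/mol, is at least twice the gap's, 0.5 kcal/mol; these numbers are on the change of level alone, not on how true either level is. This pair's gap moves by 1.3 kcal/mol, beyond the 1.2 kcal/mol that eight of ten keep; and the order stands: the lower barrier is the nitro member's at B3LYP/def2-SVP and at B3LYP-D3(BJ)/def2-SVP.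

How often such an estimate holds was counted on some computed cases of the class; for further cases it may hold less often.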